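Start with the drawing: the 3,5-difluorophenyl member is `C[C:1]([CH:4]=[CH2:9])=[CH2:5].Fc1cc(F)cc(C[CH:8]=[O:6])c1>>C[C:1]1=[CH:4][CH2:9][C@@H:8](Cc2cc(F)cc(F)c2)[O:6][CH2:5]1`, and the 3-furyl member is `C[C:1]([CH:4]=[CH2:9])=[CH2:5].c1cc(C[CH:8]=[O:6])co1>>C[C:1]1=[CH:4][CH2:9][C@H:8](Cc2ccoc2)[O:6][CH2:5]1`. What sits on the reacting atoms? In the diene `[CH2:9]=[CH:4][C:1](=[CH2:5])C`, C1 carries a methyl group and is bonded to C4 and C5, while C5 and C9 are the two methylene ends. In each aldehyde, C8 carries the oxygen O6, one hydrogen and a methylene group. Two bonds form, C9-C8 and C5-O6, and a six-membered ring closes. C8-O6, C1-C5 and C4-C9 drop to single bonds, and C4-C1 rises to a double bond.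

What differs between the two members? Only the ring on that methylene group. The ring stands on no atom that gains or loses a bond, and one saturated carbon separates it from C8. What should a change at that distance do?

The forecaster reasoned that the diene would donate into the carbonyl and that a more electron-poor aldehyde would be the better partner. It expected the 3,5-difluorophenyl group to pull electron density through the methylene and to make C8 more electrophilic. The 3-furyl group should do the opposite, or nothing at all. The forecaster also expected a stabilising contact between the aryl ring and the diene on the endo path, and it judged the 3,5-difluorophenyl ring the better one for that contact. The forecaster concluded that the 3,5-difluorophenyl member would have the lower barrier. It guessed a figure for the gap as well.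

What follows is electronic energy at ωB97M-V/def2-TZVP on geometries from B3LYP-D3(BJ)/def2-SVP in the gas phase, with each barrier counted from the separated molecules, wherever nothing else is named. On which member comes out below the other, the blind forecast that the 3,5-difluorophenyl member would have the lower barrier holds: the barrier in electronic energy above the separated molecules at ωB97M-V/def2-TZVP//B3LYP-D3(BJ)/def2-SVP in the gas phase for the 3-furyl member, 25.5 kcal/mol, is higher than that for the 3,5-difluorophenyl member, 24.0 kcal/mol. The blind forecast of 0.8 kcal/mol for the gap by which the 3,5-difluorophenyl member would lie below the other, both barriers taken in electronic energy above the separated molecules at ωB97M-V/def2-TZVP//B3LYP-D3(BJ)/def2-SVP in the gas phase, came out 0.7 kcal/mol too small, which counts as a hit. Read from one member to the other, the barrier in electronic energy above the separated molecules at ωB97M-V/def2-TZVP//B3LYP-D3(BJ)/def2-SVP in the gas phase of the 3-furyl member lies 1.5 kcal/mol above that of the 3,5-difluorophenyl member.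

What has to be known next is how the two transition states are built. What do C9-C8 and C5-O6 look like there? The bond orders are of Wiberg's kind, in the IAO basis, at B3LYP-D3(BJ)/def2-SVP. The two members are about the same in the C9-C8 distance, the C5-O6 distance, the mean share of their change in bond order that the two forming bonds have made and the synchronicity, all at the transition state. Where does the 3-furyl member stand between its two forming bonds? C9-C8 is further along than C5-O6 at the transition state of the 3-furyl member. And where on the path does the saddle point lie? The transition state is central in both members.

Where does the step end? The reaction energy in electronic energy between the separate, relaxed molecules of the two sides at ωB97M-V/def2-TZVP//B3LYP-D3(BJ)/def2-SVP in the gas phase for the 3-furyl member, -28.4 kcal/mol, is higher than that for the 3,5-difluorophenyl member, -29.9 kcal/mol. One check remains: what does the comparison of barriers look like at the level that supplied the geometries? The barrier in electronic energy above the separated molecules at B3LYP-D3(BJ)/def2-SVP in the gas phase for the 3-furyl member, 19.2 kcal/mol, is higher than that for the 3,5-difluorophenyl member, 16.4 kcal/mol.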